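What sits on the reacting atoms? In `CC[C:9]#[N+:6][N-:4]C.C[C:3]#[C:5]CO>>CC[c:9]1[n:6][n:4](C)[c:3](C)[c:5]1CO`, C9 carries an ethyl group, N4 a methyl group, C3 a methyl group and C5 a hydroxymethyl group. As drawn, from left to right, this step is a 1,3-dipolar cycloaddition of a nitrile imine to an alkyne. The new bonds are C9-C5 and N4-C3, and they close a ring of five atoms.

What should such a pair cost? The forecaster thought the reactive dipole should help the barrier, while the unactivated alkyne should offer no strong electronic matching. Substitution at both alkyne carbons should add some cost. The forecaster expected a strongly downhill reaction. The forecaster argued that sigma bonds would replace pi bonds and that the dipole would lose its high-energy character.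

Before any number, what exactly is being counted? The setting, unless another is named: electronic energy, ωB97M-V/def2-TZVP//B3LYP-D3(BJ)/def2-SVP, the gas phase, with a barrier measured from the separated molecules. The calculation finds a 7.6 kcal/mol barrier at ωB97M-V/def2-TZVP//B3LYP-D3(BJ)/def2-SVP in the gas phase, in electronic energy, above the separated molecules. For the barrier itself, the blind forecast of 14.0 kcal/mol for the barrier in electronic energy above the separated molecules at ωB97M-V/def2-TZVP//B3LYP-D3(BJ)/def2-SVP in the gas phase turned out 6.4 kcal/mol too high.

Is the bare electronic number enough? The zero-point correction leaves an 8.7 kcal/mol barrier at ωB97M-V/def2-TZVP//B3LYP-D3(BJ)/def2-SVP in the gas phase, in electronic energy with zero-point energy, above the separated molecules. Enthalpy brings an 8.1 kcal/mol barrier at ωB97M-V/def2-TZVP//B3LYP-D3(BJ)/def2-SVP in the gas phase, in enthalpy, above the separated molecules. Free energy is a different quantity, and here it comes to a 22.7 kcal/mol barrier at ωB97M-V/def2-TZVP//B3LYP-D3(BJ)/def2-SVP in the gas phase, in free energy (harmonic, 1 atm), above the separated molecules. The treatment of the low modes is a separate choice, and it yields a 22.4 kcal/mol barrier at ωB97M-V/def2-TZVP//B3LYP-D3(BJ)/def2-SVP in the gas phase, in free energy (low modes after Grimme, 1 atm), above the separated molecules.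

One question remains within free energy: which reference state applies? A standard state is the reference concentration or pressure to which a free energy refers every dissolved species. The molar state yields a 20.8 kcal/mol barrier at ωB97M-V/def2-TZVP//B3LYP-D3(BJ)/def2-SVP in the gas phase, in free energy (harmonic, 1 M), above the separated molecules. With the low modes treated after Grimme, the molar figure is a 20.5 kcal/mol barrier at ωB97M-V/def2-TZVP//B3LYP-D3(BJ)/def2-SVP in the gas phase, in free energy (low modes after Grimme, 1 M), above the separated molecules.

Where does the count begin? The two partners can also start from the complex they form, and from there the calculation yields a 12.3 kcal/mol barrier at ωB97M-V/def2-TZVP//B3LYP-D3(BJ)/def2-SVP in the gas phase, in electronic energy, above the complex of the two partners. The molar free energy from that complex comes to a 15.7 kcal/mol barrier at ωB97M-V/def2-TZVP//B3LYP-D3(BJ)/def2-SVP in the gas phase, in free energy (harmonic, 1 M), above the complex of the two partners.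

Where does the step lead? The path shows a -107.9 kcal/mol reaction energy at ωB97M-V/def2-TZVP//B3LYP-D3(BJ)/def2-SVP in the gas phase, in electronic energy, between the minima at the two ends of the path. Its geometry level gives a -104.4 kcal/mol reaction energy at B3LYP-D3(BJ)/def2-SVP in the gas phase, in electronic energy, between the minima at the two ends of the path. The relaxed molecules give a -112.6 kcal/mol reaction energy at ωB97M-V/def2-TZVP//B3LYP-D3(BJ)/def2-SVP in the gas phase, in electronic energy, between the separate, relaxed molecules of the two sides. The blind forecast of -75.0 kcal/mol for the reaction energy in electronic energy between the separate, relaxed molecules of the two sides at ωB97M-V/def2-TZVP//B3LYP-D3(BJ)/def2-SVP in the gas phase turned out 37.6 kcal/mol too high.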